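`C/[N:2]=[N+:8](\C)[N-:3]C(=O)C(F)(F)F.C/[CH:9]=[CH:7]/C`

Look at the single change between these two reactions: the group on C7. You have the same nitrogen partner, `C/[N:2]=[N+:8](\C)[N-:3]C(=O)C(F)(F)F`, in both. It meets `C/[CH:9]=[CH:7]/C` in the methyl member and `C/[CH:9]=[CH:7]/OC` in the methoxy member, where an oxygen stands between C7 and its methyl group. Where does the group sit relative to the reacting atoms? Right on one of them. Read the structures and you see N3-C7 and N2-C9 form in the same step, closing a ring of five atoms. C9 carries a methyl group in both members, and that end stays as it is.

So you have questions to put. How high is the barrier in each member? What happens at C7 and N3, and what happens at the other end, at C9 and N2?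

Start with the energies: unless something else is named, an energy here is an electronic energy at ωB97M-V/def2-TZVP on geometries from B3LYP-D3(BJ)/def2-SVP in the gas phase, and a barrier is counted from the separated molecules. From the methyl member to the methoxy member the barrier in electronic energy above the separated molecules at ωB97M-V/def2-TZVP//B3LYP-D3(BJ)/def2-SVP in the gas phase goes down by 4.5 kcal/mol, from 11.3 kcal/mol to 6.8 kcal/mol.

Now open up the two transition states, and fix the terms before any charge appears: by bond order is meant the Wiberg bond order in the IAO basis, by charge the IAO charge, at B3LYP-D3(BJ)/def2-SVP. In the calculation, the transition state is early in both members.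

The group stands on C7. How long is N3-C7? N3-C7 at the transition state of the methoxy member, 2.22 Å, is longer than that bond at the transition state of the methyl member, 2.16 Å. And the other new bond? N2-C9 at the transition state of the methoxy member, 2.05 Å, is shorter than that bond at the transition state of the methyl member, 2.09 Å. Now compare the two distances inside each member: N3-C7 at the transition state of the methyl member, 2.16 Å, is longer than N2-C9, 2.09 Å, and N2-C9 at the transition state of the methoxy member, 2.05 Å, is shorter than N3-C7, 2.22 Å.

What about the charges? Begin on the carbon that carries the group: the charge on C7 at the transition state of the methoxy member, 0.09 e, is more positive than that at the transition state of the methyl member, -0.09 e. Move to the nitrogen that is bonding to it, and the optimised structures give this: the charge on N3 at the transition state of the methoxy member, -0.29 e, is more negative than that at the transition state of the methyl member, -0.25 e. And the nitrogen at the other end? The charge on N2 at the transition state of the methyl member, -0.20 e, and that at the transition state of the methoxy member, -0.20 e, are about the same.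

Where does the step end? You arrive at the rings `C[C@@H]1[C@@H](C)N(C(=O)C(F)(F)F)N(C)N1C` and `CO[C@@H]1[C@@H](C)N(C)N(C)N1C(=O)C(F)(F)F`, and in the calculation the reaction energy in electronic energy between the separate, relaxed molecules of the two sides at ωB97M-V/def2-TZVP//B3LYP-D3(BJ)/def2-SVP in the gas phase for the methyl member, -46.0 kcal/mol, is higher than that for the methoxy member, -47.6 kcal/mol.

Take a second look at the barriers, with the geometry's own method: the barrier in electronic energy above the separated molecules at B3LYP-D3(BJ)/def2-SVP in the gas phase for the methyl member, 3.9 kcal/mol, is higher than that for the methoxy member, -1.0 kcal/mol.

Which N3-C7 distance goes with the lower barrier in this pair?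

In this pair the lower barrier in electronic energy above the separated molecules at ωB97M-V/def2-TZVP//B3LYP-D3(BJ)/def2-SVP in the gas phase goes with the longer N3-C7 distance at the transition state.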